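In `C[C:1]#[N+:6][CH-:5][C:4](C)=[C:9](C)[CH3:7]>>C/[CH:1]=[N:6]/[CH:5]=[C:4](/C)[C:9](C)=[CH2:7]`, the bond H7-C1 forms and the bond H7-C7 breaks. The step drawn here, read from left to right, is a [1,6] shift of hydrogen from a methyl group, cis to the dipole on the far carbon of the vinyl group, to the nitrile carbon of a C-vinyl nitrile ylide, giving a 2-azatriene. C9 carries two methyl groups, and C7 is the carbon of one of them; C4 carries a third methyl group, and C5 bears one hydrogen. C1 is the nitrile carbon, with a methyl group of its own and a bond to N6. The chain that links the two carbons sharing H7 runs C1, N6, C5, C4, C9, C7. The drawn structures also differ along this chain: C7-C9 rises to a double bond, C9-C4 drops to a single bond, and C4-C5 rises to a double bond. The carbon-nitrogen triple bond of the reactant appears as a carbon-nitrogen double bond in the product, and the formal charges on N6 and C5 are gone.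

How high does the saddle point between these two structures stand? From which point is that height counted? And how far does the number move when the same structures are taken to other levels?

From here on, unless something else is named, an energy here is an electronic energy at ωB97M-V/def2-TZVP on geometries from B3LYP-D3(BJ)/def2-SVP in the gas phase and a barrier is counted from the reactant at its lowest located minimum. The step faces a barrier that comes to 15.1 kcal/mol above the reactant at its lowest located minimum, in electronic energy at ωB97M-V/def2-TZVP//B3LYP-D3(BJ)/def2-SVP in the gas phase. The reactant is one molecule, so separated partners play no part in the count. The path, however, starts from a minimum of its own, and that minimum offers a second starting point. The same saddle point then carries a barrier that comes to 13.7 kcal/mol above the minimum at the reactant end of the path, in electronic energy at ωB97M-V/def2-TZVP//B3LYP-D3(BJ)/def2-SVP in the gas phase.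

The level of theory is the next thing to vary. Keeping the structures of the saddle point and of the minima on both sides as B3LYP-D3(BJ)/def2-SVP gave them, the barrier in electronic energy above the reactant at its lowest located minimum in the gas phase is 12.5 kcal/mol at B3LYP-D3(BJ)/def2-SVP, 12.4 kcal/mol at B3LYP-D3(BJ)/6-31G(d), 13.7 kcal/mol at ωB97X-D/6-311+G(d,p) and 15.1 kcal/mol at ωB97M-V/def2-TZVP. Two of these values can each be set against the value at the level of the geometries. In electronic energy in the gas phase, the change from B3LYP-D3(BJ)/def2-SVP to B3LYP-D3(BJ)/6-31G(d)//B3LYP-D3(BJ)/def2-SVP moves the barrier, counted from the reactant at its lowest located minimum, by 0.1 kcal/mol: the two values count as about the same. In the same way, in electronic energy in the gas phase, the change from B3LYP-D3(BJ)/def2-SVP to ωB97X-D/6-311+G(d,p)//B3LYP-D3(BJ)/def2-SVP raises the barrier, counted from the reactant at its lowest located minimum, by 1.2 kcal/mol.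

Where does the step lead? It ends at `[CH2:7]=[C:9](C)/[C:4](C)=[CH:5]\[N:6]=[CH:1]\C`, where C1 bears the former H7 and C7 is a methylene end. The step has a -26.6 kcal/mol reaction energy between the minima at the two ends of the path, in electronic energy at ωB97M-V/def2-TZVP//B3LYP-D3(BJ)/def2-SVP in the gas phase. It also has a -20.6 kcal/mol reaction energy between the minima at the two ends of the path, in electronic energy at B3LYP-D3(BJ)/def2-SVP in the gas phase.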